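Here is the problem for today. Take the reaction `N=[C:7](N)[NH2:3].C[CH:2](O)[OH:8]>>C[C:2](O)=[O:8].[NH3:3].[H]/N=[CH:7]\N`, in which two molecules give three. How high is the barrier, and what is the reaction energy? For the convention, energies are given in electronic energy at B3LYP-D3/TZVP in the gas phase, unless something else is named, and a barrier is counted from the separate reactants, each as the data set optimised it on its own. The energies are the RGD1 data set's own, at B3LYP-D3/TZVP; the set assigned the saddle point to this reaction with a trained classifier and reports no path followed from it at a DFT level; bond orders and charges are ours, at B3LYP-D3(BJ)/def2-SVP on the data set's geometries.

Now the solution, and you begin with the structures. The one reactant, `N=[C:7](N)[NH2:3]`, has a carbon C7 that carries three nitrogens, one of them the amino nitrogen N3. The other, `C[CH:2](O)[OH:8]`, has a carbon C2 that carries a methyl group, two hydroxyl groups and the hydrogen H2; one of the hydroxyl groups is O8 with its hydrogen H8. Look at the products next. C2 has no hydrogen any more and is drawn with a double bond to O8. N3 has left C7 as ammonia and holds the former H8. C7 holds the former H2 in its place.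

Which bonds change, then? C2-H2 breaks and H2-C7 forms. O8-H8 breaks and H8-N3 forms. C7-N3 breaks. C2-O8 rises to a double bond. Count the atoms that take part: H2, C2, O8, H8, N3 and C7 close a ring of six atoms at the transition state.

What does that ring look like at the saddle point? The calculation gives 1.31 Å for H2-C7 and 1.07 Å for H8-N3 and 1.43 Å for C2-H2 and 1.58 Å for O8-H8 and 1.55 Å for C7-N3 at the transition state.

How far has each bond come? You need a yardstick here: bond orders are Wiberg bond orders in the IAO basis and charges are IAO charges, at B3LYP-D3(BJ)/def2-SVP on the data set's geometries. Take the hydrogen between the two carbons. By the calculation, C2-H2 stands at 59% of its change in bond order at the transition state, and H2-C7 stands at 55% of its change in bond order. Now the hydrogen between oxygen and nitrogen: O8-H8 stands at 80% of its change in bond order, and H8-N3 stands at 77% of its change in bond order. How do the two hydrogen transfers compare? The calculation finds that O8-H8 is further along than C2-H2 at the transition state, and that H8-N3 is further along than H2-C7 at the transition state.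

And the bond that lets the ammonia go? By the calculation, C7-N3 stands at 26% of its change in bond order at the transition state, and the bond keeps a C7-N3 bond order of 0.82. Set beside the new bond at the same carbon, H2-C7 is further along than C7-N3 at the transition state. What of the carbon-oxygen bond that is drawn double in the acid? The calculation gives a C2-O8 bond order of 1.40 at the transition state.

Does the hydrogen H2 carry charge in the ring? The calculation puts 0.04 e on H2, 0.43 e on C2 and 0.29 e on C7.

Where does the saddle point stand between the two sides? Over the whole ring, the several forming and breaking bonds have made 59% of their change in bond order on average, and the transition state is central.

Now the energies you were asked for. How high is the climb? The calculation gives a barrier of 44.6 kcal/mol in electronic energy at B3LYP-D3/TZVP in the gas phase (above the separate reactants, each as the data set optimised it on its own). How do the two sides stand to each other? The calculation gives a reaction energy of 0.5 kcal/mol in electronic energy at B3LYP-D3/TZVP in the gas phase (between the molecules of the two sides, each as the data set optimised it on its own). And for the way back? There the calculation gives a reverse barrier of 44.2 kcal/mol in electronic energy at B3LYP-D3/TZVP in the gas phase (above the separate products, each as the data set optimised it on its own).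

The answer: a barrier of 44.6 kcal/mol in electronic energy at B3LYP-D3/TZVP in the gas phase (above the separate reactants, each as the data set optimised it on its own); a reaction energy of 0.5 kcal/mol in electronic energy at B3LYP-D3/TZVP in the gas phase (between the molecules of the two sides, each as the data set optimised it on its own).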